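`[cH:7]1ccc[c:6]([c:3]1-[c:8]1[c:5]([n:1]nc([n:4]1)Cc1c2c([nH]c1)cccc2)-[c:9]1cccc[c:10]1Cl)[Cl:11]`

We begin at the centre of the drawing, with a six-membered aromatic ring that holds three nitrogen atoms and three carbon atoms. Two of the nitrogens are bonded to each other, N1 being one of them, and the third, N4, sits between C8 and the remaining ring carbon. The neighbouring carbons C5 and C8 each carry a benzene ring through a single bond: C5-C9 on one side, C8-C3 on the other. Each benzene ring bears one chlorine, on C10 in the ring of C9 and as Cl11 in the ring of C3. The remaining carbon of the central ring carries a methylene bridge, and that bridge runs to the five-membered ring of an indole, a benzene ring fused to a five-membered ring with a nitrogen bearing hydrogen. Let us put it on the board: `[cH:7]1ccc[c:6]([c:3]1-[c:8]1[c:5]([n:1]nc([n:4]1)Cc1c2c([nH]c1)cccc2)-[c:9]1cccc[c:10]1Cl)[Cl:11]`.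

All our numbers have one origin. Both geometries and energies rest on OrbMol v2, a neural network potential. We mark C8-C3 as the axis and hold the central ring still as our reference. The step is the passage of two linked aromatic rings through a common plane. Now we read the surroundings of that bond. Of the four atoms beside the axis, C6 bears a chlorine, C7 bears a hydrogen, C5 bears an aryl ring and N4 is bare.

The drawing leaves several questions open. How far do the rings turn against each other at each stage? Which atoms meet as they pass, and how near do they come? Does the other aryl group stay still? What does the passage cost, and do the two minima lie level?

We walk the path. The twist of one ring against the other is about 55° in the starting form, 6° at the top of the barrier and about 75° in the final form. At the top of the barrier C5 faces C7 and N4 faces C6. The torsion angle C5-C8-C3-C6 is 173° at the top of the barrier. We inspect the contacts at that point. At the top of the barrier, where C5 meets C7, C9···H7 is down to 2.19 Å. Where N4 passes C6, the nearest approach is N4···Cl11 at 2.82 Å. The angle N4-C8-C3 passes from 118° in the starting form to 117° at the top of the barrier and to 119° in the final form. We look across at the neighbouring aryl group. A turn about C9-C5 comes with the motion.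

Now we turn to the energies, and to what stands behind them. The potential imitates ωB97M-V/def2-TZVPD. We set our scale. Counting starts at the starting minimum, with gas-phase electronic energy. The climb from the starting form costs a barrier of 11.4 kcal/mol. The path was traced from a single starting conformer. The board now also carries 9.5 kcal/mol for the reverse step. The second minimum sits 1.9 kcal/mol above the first. We end with the limit of this walk. A second flat form, C5 beside C6, was left out.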